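Study notes, one step. What the forecaster could see: the structures, the bonds that change, the level, the medium and what was asked. Every number of the calculation stayed hidden from it. The step as drawn is `F[C:3]([CH:4]=[C:10]=[O:9])=[O:7].FC(F)(F)[CH:8]=[O:1]>>FC(F)(F)[C@H:8]1[O:7][C:3](F)=[CH:4][C:10](=[O:9])[O:1]1`. The step drawn here, read from left to right, is a [4+2] cycloaddition of an alpha-oxoketene with a carbonyl compound to a 1,3-dioxin-4-one. Partner A is `[O:9]=[C:10]=[CH:4][C:3](=[O:7])F`, which bears C3, C4, O7, O9 and C10, and partner B is `[O:1]=[CH:8]C(F)(F)F`, which bears O1 and C8.

First, reading the drawing for myself. In partner A, C3 carries the fluorine and the carbonyl oxygen O7, and C3 is joined through C4 to the ketene carbon C10, which bears O9. In partner B, C8 carries the trifluoromethyl group and is double-bonded to O1. Two new bonds close the ring: O7-C8 forms and C10-O1 forms. The product ring has six atoms. The drawing also asks for changes inside the partners: C3-C4 rises to a double bond, while O7-C3, C4-C10 and C8-O1 each drop to a single bond.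

Now the forecaster's line of thought. The forecaster reasoned that C10 would be the most electrophilic site, next to a cumulated oxygen and an electron-poor acyl fluoride. It reasoned that O1 should approach C10 readily and that C10-O1 should be well advanced at the transition state. The forecaster judged that the fluorine on C3 would drain electron density from O7 and that O7-C8 would therefore stay long at the transition state. The forecaster argued that the trifluoromethyl group would make C8 markedly electrophilic and that this would lower the barrier. The forecaster concluded that the transition state would lie early, since the step should release plenty of energy and one bond should have barely begun.

Now the calculation. Energies are given in electronic energy at ωB97M-V/def2-TZVP//B3LYP-D3(BJ)/def2-SVP in the gas phase, unless something else is named, and a barrier is counted from the separated molecules. The saddle point on this path has a single imaginary frequency of 267i cm-1. How high does it stand? The calculation puts the step at a barrier of 6.3 kcal/mol in electronic energy above the separated molecules at ωB97M-V/def2-TZVP//B3LYP-D3(BJ)/def2-SVP in the gas phase. The blind forecast of 13.0 kcal/mol for the barrier in electronic energy above the separated molecules at ωB97M-V/def2-TZVP//B3LYP-D3(BJ)/def2-SVP in the gas phase came out 6.7 kcal/mol too high.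

What does bending the partners cost? Here the electronic distortion energy of partner A at B3LYP-D3(BJ)/def2-SVP in the gas phase, 16.8 kcal/mol, is larger than that of partner B, 7.2 kcal/mol. Set against that stands an electronic interaction energy of -23.7 kcal/mol between the two distorted partners at the transition state at B3LYP-D3(BJ)/def2-SVP in the gas phase. On the orbital side, the gap from the HOMO of partner A to the LUMO of partner B at B3LYP-D3(BJ)/def2-SVP, 5.7 eV, is smaller than the gap from the HOMO of partner B to the LUMO of partner A at B3LYP-D3(BJ)/def2-SVP, 6.0 eV. Across the whole step there is a -19.6 kcal/mol reaction energy in electronic energy between the separate, relaxed molecules of the two sides at ωB97M-V/def2-TZVP//B3LYP-D3(BJ)/def2-SVP in the gas phase.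

Next, the geometry of the saddle point. The optimised structure has O7-C8 measuring 1.94 Å at the transition state. The forecast of 2.20 Å for O7-C8 came out 0.26 Å too long. At the other new bond, the same structure has C10-O1 measuring 1.94 Å. The forecast of 1.75 Å for C10-O1 came out 0.19 Å too short. For scale, the path closes with O7-C8 measuring 1.43 Å at the product end of the path and C10-O1 measuring 1.41 Å.

How far have the bonds come? By bond order is meant the Wiberg bond order in the IAO basis, by charge the IAO charge, at B3LYP-D3(BJ)/def2-SVP. The two new bonds carry an O7-C8 bond order of 0.32 at the transition state and a C10-O1 bond order of 0.31. Inside partner A the structure shows a C3-C4 bond order of 1.27, an O7-C3 bond order of 1.54 and a C4-C10 bond order of 1.37. Partner B has a C8-O1 bond order of 1.58. As for charge between the two, the saddle point has a net charge of 0.01 e on partner A at the transition state and a net charge of -0.01 e on partner B at the transition state. Along the path the bonds change in one stage, and along the path O7-C8 and C10-O1 change together. O7-C8 and C10-O1 are about equally far along at the transition state. O7-C8 stands at 34% of its change in bond order at the transition state, and C10-O1 stands at 32% of its change in bond order. The two forming bonds have made 33% of their change in bond order on average. On the position of the saddle point along the path, the blind forecast that the transition state would be early holds: the transition state is early.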